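`[Rh+2:3]<-1<-2<-3<-4([O:6]C(C)=[O:5])(<-[n:4]5c(cc(C)nc5-c5nccc[cH:1]5)COc5c(cccc5)C#N)<-[cH]5[cH-]1[cH]4[cH]3[cH]52>>[Rh+2:3]<-1<-2<-3<-4<-5(<-[O:6]=C(C)[OH:5])([c:1]6cccnc6-c6nc(cc(COc7c(C#N)cccc7)[n:4]65)C)<-[cH]5[cH]1[cH-]2[cH]3[cH]54` As drawn, Rh3-C1 and H1-O5 form, and C1-H1 breaks. OrbMol v2 (a neural network potential) yielded both geometries and energies. What sits on the metal? The ligands on Rh3 at the start include cyclopentadienyl and acetate. N4 of the pyrimidine ring also holds Rh3, O5 of the acetate hangs free, and the pyridine ring beside the pyrimidine carries C1, with its own nitrogen unattached. The drawing leaves it out, but at the start C1 is in contact with Rh3. The system is a singly charged cation, treated without a counterion. The step is a carbon-hydrogen cleavage at rhodium in which a bound carboxylate takes the hydrogen.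

The forecaster had a note on the starting form, the drawing and the kind of step, and no number. The forecaster saw a cationic half-sandwich rhodium centre, open and electrophilic, and took the free carbonyl oxygen O5 as an internal base. With C1 already touching the metal, the start looked preorganised, and much of the cost of ring rotation and approach seemed paid already. A concerted proton shuttle seemed likely, helped by the electron-poor ring that made H1 acidic and by the cationic metal that polarised the bond, while rollover strain and a pyridine carbon that donated weakly until the bond formed worked against it. The aryloxymethyl arm crowded the metal a little but lay away from the changing bonds. The saddle was pictured as fairly central, with the proton roughly midway to O5. The gain of a strong metal-aryl bond and a chelate was judged largely offset by the lost metal-carboxylate bond and the remaining chelate strain, leaving the step mildly downhill.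

What did the calculation find? Follow the metal first. Rh3-C1 moves from 2.49 Å through 2.20 Å at the top to 2.03 Å. The guess for Rh3-C1 at the saddle point, 2.16 Å, lay 0.04 Å too short. Now turn to the moving hydrogen. C1-H1 is 1.09 Å at the outset and 1.27 Å at the top. The guess for C1-H1 in the transition structure, 1.35 Å, turned out 0.08 Å too long. H1-O5 passes from 1.40 Å at the top to 0.98 Å at the finish. The angle C1-H1-O5 measures 167° at the top. And the atoms that stay on the metal? Rh3-N4 is 2.09 Å at the outset, 2.10 Å at the top and 2.09 Å at the finish, and at the top Rh3-O6 measures 2.07 Å; it is 2.03 Å at the outset and 2.14 Å at the finish. At the top the angle O6-Rh3-C1 comes to 101°, and the angle N4-Rh3-C1 passes from 78° at the top to 79° at the finish.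

OrbMol v2 aims to copy ωB97M-V/def2-TZVPD; a small network trained at that level on similar steps corrected its electronic energies. Zero-point energy is not part of the electronic energies, while a hydrogen moves in this step. Gas-phase electronic energy is meant, counted from the starting form. The step takes a climb of 5.2 kcal/mol to the saddle point. One starting conformer underlies the barrier. The barrier starts from the form with one free carboxylate arm, not from the chelate. The guess of 11.0 kcal/mol for the barrier lay 5.8 kcal/mol too high. Where does the step end? The second minimum sits 14.3 kcal/mol below the first. For end minus start the guess came to -3.0 kcal/mol, 11.3 kcal/mol too high. This is one step of the cycle, from a complex treated as formed.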